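Start with the frontier orbitals of the two molecules in `C[C:4]#[N+:7][S-:1].[CH2:3]=[O:5]>>C[C:4]1=[N:7][S:1][CH2:3][O:5]1`. Partner A is `C[C:4]#[N+:7][S-:1]`, which bears S1, C4 and N7, and partner B is `[CH2:3]=[O:5]`, which bears C3 and O5. Partner A has the HOMO of partner A at -5.7 eV at B3LYP-D3(BJ)/def2-SVP and the LUMO of partner A at -0.2 eV at B3LYP-D3(BJ)/def2-SVP. Partner B has the HOMO of partner B at -7.4 eV at B3LYP-D3(BJ)/def2-SVP and the LUMO of partner B at -1.3 eV at B3LYP-D3(BJ)/def2-SVP. Which filled orbital faces which empty one across the narrower gap? The gap from the HOMO of partner B to the LUMO of partner A at B3LYP-D3(BJ)/def2-SVP, 7.2 eV, is larger than the gap from the HOMO of partner A to the LUMO of partner B at B3LYP-D3(BJ)/def2-SVP, 4.5 eV.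

As drawn, from left to right, this step is a 1,3-dipolar cycloaddition of a nitrile sulfide to a carbonyl group.

The drawing shows what has to change. Partner A is a chain of three atoms, with N7 in the middle, a formal plus charge on N7, a formal minus charge on S1, and a methyl group on C4. Partner B has C3, carrying two hydrogens, doubly bonded to O5. The two ends of the chain attach to the two atoms of partner B: C4-O5 forms and S1-C3 forms. O5-C3 drops to a single bond, and C4-N7 drops from a triple to a double bond. The product as drawn is a five-membered ring. How long are the two new bonds at the saddle point, and how far has each come?

The optimised structure, a saddle point with a single imaginary frequency of 362i cm-1, has C4-O5 at 2.00 Å and S1-C3 at 2.51 Å at the transition state. The ring closes with a C4-O5 distance of 1.37 Å at the product end of the path and an S1-C3 distance of 1.87 Å. Next, the bond orders. The bond orders are of Wiberg's kind, in the IAO basis and the charges are IAO charges, at B3LYP-D3(BJ)/def2-SVP. C4-O5 has covered 26% of the way to its product bond order at the transition state, and S1-C3 has covered 39% of the way to its product bond order. The two forming bonds have made 32% of their change in bond order on average; this is an early transition state. The two multiple bonds stand at C4-N7 with a bond order of 2.26 at the transition state and O5-C3 with a bond order of 1.57.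

Does anything lie between the two ends of the path? The path has a single stage.

Which partner gives electrons on the way to this structure? Partner A has given up 0.18 e of charge at the transition state, and partner B has taken up 0.18 e of charge at the transition state.

Energies come next. Unless the sentence names something else, read every energy as free energy (harmonic, 1 M) at ωB97M-V/def2-TZVP on geometries from B3LYP-D3(BJ)/def2-SVP in the gas phase and every barrier as measured from the separated molecules. What does it cost, in electronic energy, to bend each partner into its shape at the saddle point? The electronic distortion energy of partner A at B3LYP-D3(BJ)/def2-SVP in the gas phase, 17.8 kcal/mol, is larger than that of partner B, 5.1 kcal/mol. Against this cost stands an electronic interaction energy of -24.1 kcal/mol between the two distorted partners at the transition state at B3LYP-D3(BJ)/def2-SVP in the gas phase.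

How high is the climb from the separated molecules? The calculation gives a 10.7 kcal/mol barrier in free energy (harmonic, 1 M) above the separated molecules at ωB97M-V/def2-TZVP//B3LYP-D3(BJ)/def2-SVP in the gas phase. Where does the step end? It ends with a -31.0 kcal/mol reaction energy in free energy (harmonic, 1 M) between the separate, relaxed molecules of the two sides at ωB97M-V/def2-TZVP//B3LYP-D3(BJ)/def2-SVP in the gas phase.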